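Student: In `FC(F)(F)[C:4]#[N+:3][O-:2].CO/[CH:1]=[CH:5]/[N+](=O)[O-]>>CO[C@@H:1]1[O:2][N:3]=[C:4](C(F)(F)F)[C@H:5]1[N+](=O)[O-]`, which bonds have to be made and which broken, and how far does the answer for this step depend on the method chosen?

Tutor: Two bonds have to be made, C4-C5 and O2-C1, and no pair of bonded atoms comes apart entirely. The step drawn here, read from left to right, is a 1,3-dipolar cycloaddition of a nitrile oxide to an alkene. On the left stands the nitrile oxide `[O-:2][N+:3]#[C:4]C(F)(F)F`, a chain of C4, N3 and O2 with a triple bond C4-N3, a formal positive charge on N3, a formal negative charge on O2 and a trifluoromethyl group on C4. Its partner is the alkene `CO/[CH:1]=[CH:5]/[N+](=O)[O-]`, drawn as the E isomer, with a methoxy group and one hydrogen on C1 and a nitro group and one hydrogen on C5. On the right stands one molecule, `CO[C@@H:1]1[O:2][N:3]=[C:4](C(F)(F)F)[C@H:5]1[N+](=O)[O-]`, with a ring of five atoms: C1, O2, N3, C4 and C5. The new bond O2-C1 puts the ring oxygen on the carbon that bears the methoxy group, and the new bond C4-C5 joins the carbon with the trifluoromethyl group to the carbon with the nitro group. C5-C1 drops to a single bond. C4-N3, triple on the left, is drawn double on the right, and O2 and N3 carry no formal charge there. C1 and C5 are stereocentres, each drawn with a defined configuration.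

By reaction energy is meant the difference between the separate, relaxed molecules of the two sides; both levels are run on one set of geometries, from B3LYP-D3(BJ)/def2-SVP; the energies are electronic, in the gas phase. For this step the calculation gives a reaction energy of -47.8 kcal/mol at M06-2X/def2-TZVP and of -51.8 kcal/mol at ωB97M-V/def2-TZVP, a shift of -4.0 kcal/mol. Among the 1,539 steps counted for this class, the shift has a median of -4.3 kcal/mol, eight of ten from -5.1 kcal/mol to -3.3 kcal/mol; this step is among those counted and lies inside that span. On a further step of the class, the reaction energy at ωB97M-V/def2-TZVP is estimated as the one at M06-2X/def2-TZVP less 4.3 kcal/mol, allowing 1.0 kcal/mol (how far that span reaches from its median); such a margin covers the move from one level to the other and says nothing of the error left at the second. Worked on this step, -47.8 kcal/mol less 4.3 kcal/mol makes -52.1 kcal/mol; the value computed at ωB97M-V/def2-TZVP is -51.8 kcal/mol; the difference, 0.3 kcal/mol, is inside the margin.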